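`C[C:7]1=[CH:6][CH2:8][S:1](=O)(=O)[CH2:4][CH:5]=[C:9]1C1OCCO1>>C/[C:7]([CH:6]=[CH2:8])=[C:9](\C1OCCO1)[CH:5]=[CH2:4].O=[S:1]=O`

`C[C:7]1=[CH:6][CH2:8][S:1](=O)(=O)[CH2:4][CH:5]=[C:9]1C#N>>C/[C:7]([CH:6]=[CH2:8])=[C:9](\C#N)[CH:5]=[CH2:4].O=[S:1]=O`

As drawn, from left to right, either reaction is a cheletropic loss of sulfur dioxide from a 2,7-dihydrothiepine 1,1-dioxide to a hexa-1,3,5-triene whose middle double bond is cis along the chain.

Same in both reactions: a ring of seven atoms, one sulfur and six carbons, with two oxygens on the sulfur. Going round it from the sulfur, the atoms run S1, C8, C6, C7, C9, C5, C4 and back to S1. C8 and C4 are the two methylene carbons on either side of S1, the drawn ring double bonds are C6-C7 and C9-C5, and C7 carries a methyl group.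

Two bonds break, C8-S1 and C4-S1, both to the one sulfur atom, and no new connection between atoms forms. As drawn, C8-C6, C7-C9 and C5-C4 each rise to a double bond, and C6-C7 and C9-C5 each drop to a single bond.

The one group that is changed sits on C9. In the 1,3-dioxolan-2-yl member it is a saturated ring of five atoms, three carbons and two oxygens, attached through the carbon between the two oxygens. In the cyano member it is a carbon triple-bonded to a nitrogen, attached through that carbon.

C9 keeps the same three neighbours from start to end, and both of its bonds inside the ring are among those that change as drawn. It stands two bonds away from C4, the nearer end of a breaking bond.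

Each member gives sulfur dioxide and an open chain running C8, C6, C7, C9, C5, C4, with the methyl group on C7 and the changed group still on C9.

Either member's barrier starts from the reactant at its lowest located minimum; no lower barrier is named where the two lie within 1.0 kcal/mol; one set of geometries, from the gas phase, serves both media; the numbers compared are electronic energies at B3LYP-D3(BJ)/def2-SVP.

The barriers in the gas phase are 23.9 kcal/mol for the 1,3-dioxolan-2-yl member and 21.3 kcal/mol for the cyano member, a gap of 2.6 kcal/mol with the cyano member as the lower.

The 1,3-dioxolan-2-yl member's barrier stands at 25.1 kcal/mol and the cyano member's at 22.5 kcal/mol in a conductor-like polarizable continuum model of acetonitrile: the two lie 2.6 kcal/mol apart, and the cyano member has the lower barrier.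

The barriers move by +1.2 kcal/mol for the 1,3-dioxolan-2-yl member and by +1.2 kcal/mol for the cyano member between the gas phase and the conductor-like model of acetonitrile: taken as the cyano member's barrier less the 1,3-dioxolan-2-yl member's, the gap is -2.6 kcal/mol before the change and after, no move to the tenth.

For the 128 pairs counted in this class, which 92 reactions make up, the same change of medium moves a barrier by 1.2 kcal/mol in the median and a pair's gap by 0.3 kcal/mol, sizes without sign; eight of ten gaps move by 0.6 kcal/mol or less; among the 67 pairs with a called gap in the gas phase the order is the same in the conductor-like model of acetonitrile for 61, the other way round for none and too close to call for 6; this pair is among those counted.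

For a further pair of this class, take the gap in the gas phase as the estimate of the gap in the conductor-like model of acetonitrile, usually to within 0.6 kcal/mol; a single barrier is another matter: its median move, 1.2 kcal/mol, is at least twice the gap's, 0.3 kcal/mol; how true the continuum model is lies outside these numbers.

Worked on this pair: a move of 0.0 kcal/mol, within the 0.6 kcal/mol that eight of ten keep; the pair's order holds: the cyano member has the lower barrier in the gas phase and in the conductor-like model of acetonitrile.

How often such an estimate holds was counted on some computed cases of the class; for further cases it may hold less often.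

B3LYP-D3(BJ)/def2-SVP puts the gas-phase barriers too low: on the same geometries ωB97M-V/def2-TZVP gives 41.1 kcal/mol for the 1,3-dioxolan-2-yl member and 37.7 kcal/mol for the cyano member.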